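`C[O:1][C@@:2]1(C[N+](=O)[O-])[N:4]=[N:3]1`

The bonds at stake are C2-N4, C2-N3 and N4-N3, in the reaction `C[O:1][C@@:2]1(C[N+](=O)[O-])[N:4]=[N:3]1>>C[O:1][C:2]C[N+](=O)[O-].[N:4]#[N:3]`. The step drawn here, read from left to right, is a loss of dinitrogen from a diazirine to a carbene. The reactant, `C[O:1][C@@:2]1(C[N+](=O)[O-])[N:4]=[N:3]1`, contains a three-membered ring made of C2, N3 and N4. N3 and N4 are joined to each other by a double bond, and each of them is joined to C2 by a single bond. Neither nitrogen carries a substituent. C2 bears no hydrogen: outside the ring it holds O1, the oxygen of a methoxy group, and an unlabelled methylene carbon. That methylene carbon carries a nitro group, whose nitrogen has a formal positive charge and one of whose oxygens has a formal negative charge, so the molecule is neutral overall. The charged nitrogen stands two bonds away from C2. The step as drawn breaks C2-N4 and C2-N3, and with them the ring is lost. One molecule on the left gives two on the right. N3 and N4 leave as dinitrogen, `[N:4]#[N:3]`, where N4-N3 is drawn as a triple bond. The other product, `C[O:1][C:2]C[N+](=O)[O-]`, is the carbene: C2 now bears two substituents, O1 and the methylene carbon, and no charge is drawn on it. The bonds of the nitro group and those of the methyl group on O1 are drawn the same on both sides. On geometries from B3LYP-D3(BJ)/def2-SVP throughout: electronic energies in the gas phase, with barriers from the reactant at its lowest located minimum. 26.9 kcal/mol at B3LYP/def2-SVP, 26.1 kcal/mol at B3LYP-D3(BJ)/def2-SVP: this step's barrier moves by -0.8 kcal/mol between the two. For that change the class's median is -0.2 kcal/mol over 56 steps computed alike; eight of ten lie between -0.9 kcal/mol and +0.7 kcal/mol; this step lies inside that span. The class's median move, -0.2 kcal/mol, is small: what counts on a next step of this class computed alike is the allowance: the barrier at B3LYP/def2-SVP with the median added came within 0.9 kcal/mol of the barrier at B3LYP-D3(BJ)/def2-SVP in eight of ten or more of these steps. On this step itself 26.9 kcal/mol with the median added gives 26.7 kcal/mol, 0.6 kcal/mol from the 26.1 kcal/mol at B3LYP-D3(BJ)/def2-SVP: within that allowance; without the median added the miss is 0.8 kcal/mol; this step is itself among the 56 steps counted.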